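Let us work this one out from the drawings, and you can follow along with a pencil. Take the ethyl member, `CCc1cccc([C:1]#[N+:6][S-:4])c1`, and its partner, `[CH:3]#[CH:2]`. What sits on the reacting atoms? C1 carries an aromatic ring. N6 stands between C1 and S4, and S4 carries nothing further. On the other partner, C2 and C3 each carry one hydrogen and nothing else.

What has to happen? Write the whole reaction out: `CCc1cccc([C:1]#[N+:6][S-:4])c1.[CH:3]#[CH:2]>>CCc1cccc(-[c:1]2[n:6][s:4][cH:2][cH:3]2)c1`. You can see that C1-C3 forms as a new bond and that S4-C2 forms as a new bond. C1-N6 and C3-C2 are drawn as triple bonds on the left and as bonds of a ring on the right. Count around that ring in the product: five atoms, made up of one nitrogen, one sulfur and three carbons. Every member of this series makes the same kind of ring from the same kind of partners.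

Now bring in the other three: `CC(=O)Oc1cccc([C:1]#[N+:6][S-:4])c1`, `COC(=O)c1cccc([C:1]#[N+:6][S-:4])c1` and `CC(=O)c1cccc([C:1]#[N+:6][S-:4])c1`. What differs? One group on the aromatic ring, and you have four of them: ethyl, acetoxy, methoxycarbonyl and acetyl. Where does it stand? Walk inward from C1: you reach the ring carbon that bears C1, then a ring carbon with a hydrogen, then the carbon that bears the group. That is the meta position, in all four members. The varied group therefore sits on none of the reacting atoms.

How would you sort the four as drawn? Look at the atom that joins each group to the ring. The methoxycarbonyl and acetyl groups are joined through a carbonyl carbon, so those two make a pair. The acetoxy group is joined through an oxygen, and that oxygen stands between the ring and its carbonyl carbon. The ethyl group is joined through a carbon that carries only carbon and hydrogen, and it holds no oxygen at all.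

That leaves three open questions for you. How high is the barrier in each member? Which other quantity changes from member to member? And what do the two new bonds look like at the transition state?

Start with the climb. Barriers are counted from the separated molecules; unless something else is named they are given in electronic energy, in the gas phase, at ωB97M-V/def2-TZVP//B3LYP-D3(BJ)/def2-SVP. Put the ethyl and acetoxy members side by side, the two that stand apart in our sorting: the barrier in electronic energy above the separated molecules at ωB97M-V/def2-TZVP//B3LYP-D3(BJ)/def2-SVP in the gas phase for the ethyl member, 10.3 kcal/mol, is higher than that for the acetoxy member, 9.2 kcal/mol. Now turn to the pair joined through a carbonyl carbon: the barrier in electronic energy above the separated molecules at ωB97M-V/def2-TZVP//B3LYP-D3(BJ)/def2-SVP in the gas phase for the methoxycarbonyl member, 10.1 kcal/mol, and that for the acetyl member, 9.9 kcal/mol, are about the same. Set all four beside one another and you have a range of 1.1 kcal/mol between the lowest and the highest value of the barrier in electronic energy above the separated molecules at ωB97M-V/def2-TZVP//B3LYP-D3(BJ)/def2-SVP in the gas phase in the series.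

What about the energy of the whole reaction? Here all four members can be read in one line: in rising order of the reaction energy in electronic energy between the separate, relaxed molecules of the two sides at ωB97M-V/def2-TZVP//B3LYP-D3(BJ)/def2-SVP in the gas phase: the acetyl member, -89.7 kcal/mol, and the methoxycarbonyl member, -89.5 kcal/mol, about the same; the acetoxy member, -88.4 kcal/mol, and the ethyl member, -87.8 kcal/mol, about the same.

Now go to the saddle point itself. How far apart are the atoms that are about to bond? The optimised structures have C1-C3 at 2.27 Å and S4-C2 at 2.76 Å at the transition state of the ethyl member, and C1-C3 at 2.27 Å and S4-C2 at 2.77 Å at the transition state of the acetoxy member. Turning to the pair with the carbonyl carbon on the ring, the calculation places C1-C3 at 2.28 Å and S4-C2 at 2.78 Å at the transition state of the methoxycarbonyl member, and C1-C3 at 2.28 Å and S4-C2 at 2.77 Å at the transition state of the acetyl member.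

Distances are one measure; how far have the bonds come in terms of bonding? By bond order is meant the Wiberg bond order in the IAO basis, at B3LYP-D3(BJ)/def2-SVP. On average the two forming bonds stand at 19% of their change in bond order at the transition state of the ethyl member, and on average the two forming bonds stand at 19% of their change in bond order at the transition state of the acetoxy member. For the other pair, on average the two forming bonds stand at 19% of their change in bond order at the transition state of the methoxycarbonyl member, and on average the two forming bonds stand at 18% of their change in bond order at the transition state of the acetyl member. Where does that put the saddle point on the path? The transition state is early in all four members.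

One question remains: how evenly do the two new bonds change? The synchronicity is the number to look at, and the calculation has a synchronicity of 0.95 at the transition state of the ethyl member, a synchronicity of 0.95 at the transition state of the acetoxy member and a synchronicity of 0.95 at the transition state of the methoxycarbonyl member. Beside these stands a synchronicity of 0.94 at the transition state of the acetyl member.

Now ask it of the bonds by name: has one of C1-C3 and S4-C2 come further than the other? C1-C3 and S4-C2 are about equally far along at the transition state of the ethyl member, and at the transition state of the acetoxy member, C1-C3 and S4-C2 are about equally far along. For the pair joined through a carbonyl carbon, at the transition state of the methoxycarbonyl member, C1-C3 and S4-C2 are about equally far along, and at the transition state of the acetyl member, C1-C3 and S4-C2 are about equally far along.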